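`Fc1ccc([C:2]2=[C:6](F)[C:5](=[O:3])[C:8](=[O:1])[O:7]2)cc1>>[O+:1]#[C-:8].Fc1ccc([C:2](=[O:7])[C:6](F)=[C:5]=[O:3])cc1`

`F[C:2]1=[C:6](F)[C:5](=[O:3])[C:8](=[O:1])[O:7]1>>[O+:1]#[C-:8].F[C:2](=[O:7])[C:6](F)=[C:5]=[O:3]`

One class holds both reactions shown: taken from left to right as drawn, either one is a loss of carbon monoxide from a furan-2,3-dione to an alpha-oxoketene.

Note to self: one change separates the two structures, and it is the group on C2. In the 4-fluorophenyl member C2 carries a 4-fluorophenyl group; in the fluoro member C2 carries a fluorine atom.

Left-hand side, both members: one molecule, a five-membered ring with two adjacent carbonyl groups. Round the ring: O7 is bonded to C2 and C8, C2 is double-bonded to C6, C6 is bonded to C5, and C5 is bonded to C8. O3 is the carbonyl oxygen on C5, O1 the carbonyl oxygen on C8.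

Right-hand side, both members: two molecules. One is carbon monoxide, made up of C8 and O1. The other is the open-chain alpha-oxoketene, where C2 is a carbonyl carbon with O7 as its oxygen, and C6, C5 and O3 make up the ketene unit.

Bond changes, the same in both members: O7-C8 breaks and C8-C5 breaks. O7-C2 rises to a double bond, C5-C6 rises to a double bond, and C6-C2 drops to a single bond. C8-O1, drawn double on the left, is drawn triple on the right, with a formal negative charge on C8 and a formal positive charge on O1.

The changed group sits directly on an atom whose bonds change. On the left, C2 is the ring carbon bonded to O7 and double-bonded to C6; on the right, C2 is the carbonyl carbon bonded to C6.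

The structures of reactants and products were optimised once, at B3LYP-D3(BJ)/def2-SVP, and both levels use them; what is compared throughout is the electronic reaction energy in the gas phase; lower means more negative or less positive, and a lower member is named only where the two differ by more than 1.0 kcal/mol; either member's reaction energy is a difference between the separate, relaxed molecules of the two sides: right-hand side less left-hand side. Taken at M06-2X/def2-TZVP, the reaction energy is 24.8 kcal/mol in the 4-fluorophenyl member's case and 4.9 kcal/mol in the fluoro member's, so that the fluoro member lies 19.9 kcal/mol lower. The 4-fluorophenyl member's reaction energy at ωB97M-V/def2-TZVP amounts to 23.2 kcal/mol, the fluoro member's to 4.1 kcal/mol, so that the fluoro member lies 19.1 kcal/mol lower. The fluoro member's reaction energy less the 4-fluorophenyl member's equals the energy of an exchange on paper, in which the fluoro member's reaction runs forwards and the 4-fluorophenyl member's backwards. From M06-2X/def2-TZVP to ωB97M-V/def2-TZVP, -1.6 kcal/mol is the shift of the 4-fluorophenyl member's reaction energy and -0.8 kcal/mol that of the fluoro member's; the difference was -19.9 kcal/mol and becomes -19.1 kcal/mol: a change of 0.8 kcal/mol. For this class the count runs over 391 pairs, which draw on 284 reactions: one reaction energy shifts by 0.7 kcal/mol and a pair's difference by 0.2 kcal/mol (median sizes); in eight pairs out of ten the difference changes by 0.8 kcal/mol at most; a lower member is named at M06-2X/def2-TZVP in 229 pairs; at ωB97M-V/def2-TZVP that member stays lower in 212, gives way in none, and the call is too close in 17; this pair is one of the pairs counted for the class. If a pair is a new one of this class, the difference at M06-2X/def2-TZVP serves as the estimate at ωB97M-V/def2-TZVP, to within 0.8 kcal/mol eight times out of ten; in 212 of the 229 ranked pairs the lower member stays the same; for a single reaction energy the median shift is 0.7 kcal/mol: at least twice a difference's 0.2 kcal/mol; agreement between the two settings is counted; the accuracy of either level is a separate matter. This pair's own difference changes by 0.8 kcal/mol between the two settings, within the rule's 0.8 kcal/mol; and the fluoro member keeps the lower reaction energy from M06-2X/def2-TZVP to ωB97M-V/def2-TZVP.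

How often such an estimate holds was counted on some computed cases of the class; for further cases it may hold less often.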